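Start with what sits on the reacting atoms in `CC[N+:5](=[CH2:2])[O-:4].FC(F)C[C:9]#[CH:7]>>CC[N:5]1[CH2:2][C:9](CC(F)F)=[CH:7][O:4]1`. C2 is a methylene end, double-bonded to N5, and N5 also carries the ethyl group and O4. C7 is the terminal carbon of the alkyne, with its one hydrogen, and C9 bears the difluoroethyl group.

As drawn, from left to right, this step is a 1,3-dipolar cycloaddition of a nitrone to an alkyne.

Which bonds have to change? C2-C9 forms and O4-C7 forms, and the product is a ring of five atoms. You can also see that C2-N5 drops to a single bond and that C9-C7 drops to a double bond.

How high should the climb be? The forecaster assumed one concerted move with both new bonds forming at once. The forecaster reasoned that the two reacting ends would be small and open. The forecaster argued that the difluoromethyl group would draw on the alkyne mildly and help the rate. It thought that the triple bond would have to bend on the way up, and that this would hold the rate back.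

And where should the step end? The forecaster reasoned that trading two pi bonds for two new bonds would release energy. It expected the weak nitrogen-oxygen single bond of the product to give some of that back. It reasoned that the weak alkyne pi bond would push the balance further down.

Now you can turn to the calculation. Unless something else is named, barriers are counted from the separated molecules and given in electronic energy, in the gas phase, at ωB97M-V/def2-TZVP//B3LYP-D3(BJ)/def2-SVP. For this saddle point you get a barrier that comes to 12.6 kcal/mol in electronic energy above the separated molecules at ωB97M-V/def2-TZVP//B3LYP-D3(BJ)/def2-SVP in the gas phase. The blind forecast of 13.0 kcal/mol for the barrier in electronic energy above the separated molecules at ωB97M-V/def2-TZVP//B3LYP-D3(BJ)/def2-SVP in the gas phase turned out 0.4 kcal/mol too high, which counts as a hit.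

What do other methods make of the same geometries? Level after level on the same structures (the saddle point and the minima on both sides, from B3LYP-D3(BJ)/def2-SVP), the barrier in electronic energy above the separated molecules in the gas phase reads 6.9 kcal/mol at B3LYP-D3(BJ)/def2-SVP, 12.7 kcal/mol at B3LYP-D3(BJ)/def2-TZVP, 11.8 kcal/mol at M06-2X/6-311+G(d,p) and 12.6 kcal/mol at ωB97M-V/def2-TZVP. Pair by pair, going from B3LYP-D3(BJ)/def2-SVP to B3LYP-D3(BJ)/def2-TZVP//B3LYP-D3(BJ)/def2-SVP, in electronic energy in the gas phase, raises the barrier, counted from the separated molecules, by 5.8 kcal/mol. Likewise, going from B3LYP-D3(BJ)/def2-SVP to M06-2X/6-311+G(d,p)//B3LYP-D3(BJ)/def2-SVP, in electronic energy in the gas phase, raises the barrier, counted from the separated molecules, by 4.9 kcal/mol.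

So where does the step lead? The path has a reaction energy of -44.7 kcal/mol in electronic energy between the minima at the two ends of the path at ωB97M-V/def2-TZVP//B3LYP-D3(BJ)/def2-SVP in the gas phase. It also shows a reaction energy of -42.9 kcal/mol in electronic energy between the minima at the two ends of the path at B3LYP-D3(BJ)/def2-SVP in the gas phase. The step has a reaction energy of -50.7 kcal/mol in electronic energy between the separate, relaxed molecules of the two sides at ωB97M-V/def2-TZVP//B3LYP-D3(BJ)/def2-SVP in the gas phase. The blind forecast of -41.0 kcal/mol for the reaction energy in electronic energy between the separate, relaxed molecules of the two sides at ωB97M-V/def2-TZVP//B3LYP-D3(BJ)/def2-SVP in the gas phase turned out 9.7 kcal/mol too high.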